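Start with the ring of atoms in which the bonds change, and read it off the reaction as drawn: `C[Si](C)(C)/[CH:3]=[CH:8]/[CH:4]=[CH2:2].FC[CH:1]=[O:6]>>C[Si](C)(C)[C@@H:3]1[CH:8]=[CH:4][CH2:2][O:6][C@H:1]1CF`. Walk round the labels and you pass C3, C8, C4, C2, O6 and C1. At the saddle point these reacting atoms form a ring of six, and the shape of this transition state is exo.

Which bonds must change? Two bonds form: C3-C1 joins the diene carbon carrying the trimethylsilyl group to the aldehyde carbon, and C2-O6 joins the methylene end of the diene to the aldehyde oxygen. C8-C4 rises to a double bond, and C3-C8, C4-C2 and C1-O6 each drop to a single bond.

The step drawn here, read from left to right, is a hetero-Diels-Alder reaction of a diene with a heterodienophile.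

You now have the structures, so what does the step cost, and what does it release? And how far do those numbers differ from one level to another? Keep in mind how they were made: the saddle point and the minima on both sides were optimised at B3LYP-D3(BJ)/def2-SVP, and every other level you meet today is a single point on those structures.

For this step, the level is B3LYP-D3(BJ)/def2-SVP in the gas phase, the energies are given in electronic energy and a barrier is counted from the separated molecules, unless something else is named. On the optimised structures the calculation gives a barrier of 16.7 kcal/mol in electronic energy above the separated molecules at B3LYP-D3(BJ)/def2-SVP in the gas phase. The step comes with a reaction energy of -29.3 kcal/mol in electronic energy between the separate, relaxed molecules of the two sides at B3LYP-D3(BJ)/def2-SVP in the gas phase.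

Now take the basis sets one after another. What do you get when only the basis set is changed? You get a barrier of 16.2 kcal/mol in electronic energy above the separated molecules at B3LYP-D3(BJ)/6-31G(d)//B3LYP-D3(BJ)/def2-SVP in the gas phase. The energy of the step is then a reaction energy of -28.0 kcal/mol in electronic energy between the separate, relaxed molecules of the two sides at B3LYP-D3(BJ)/6-31G(d)//B3LYP-D3(BJ)/def2-SVP in the gas phase. Set against B3LYP-D3(BJ)/def2-SVP, B3LYP-D3(BJ)/6-31G(d)//B3LYP-D3(BJ)/def2-SVP moves the barrier, counted from the separated molecules, by 0.5 kcal/mol: the two values count as about the same; both barriers are in electronic energy in the gas phase.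

And with a second functional on that basis set? On those geometries you now have a barrier of 18.8 kcal/mol in electronic energy above the separated molecules at M06-2X/6-31G(d)//B3LYP-D3(BJ)/def2-SVP in the gas phase. For the step as a whole you read a reaction energy of -34.8 kcal/mol in electronic energy between the separate, relaxed molecules of the two sides at M06-2X/6-31G(d)//B3LYP-D3(BJ)/def2-SVP in the gas phase. Set against B3LYP-D3(BJ)/def2-SVP, M06-2X/6-31G(d)//B3LYP-D3(BJ)/def2-SVP raises the barrier, counted from the separated molecules, by 2.1 kcal/mol; both barriers are in electronic energy in the gas phase.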